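At the reactant end of the path, before any bond has started to change, there is one molecule on the bench: `O=C1C[C@@H](C(=O)C(F)(F)F)O1`, a beta-lactone with a trifluoroacetyl group on its ring. With the labels on it, that molecule is `O=C(C(F)(F)F)[C@@H:9]1[CH2:7][C:2](=O)[O:1]1`. The reaction as drawn is `O=C(C(F)(F)F)[C@@H:9]1[CH2:7][C:2](=O)[O:1]1>>O=[C:2]=[O:1].O=C(C(F)(F)F)[CH:9]=[CH2:7]`. The step drawn here, read from left to right, is a loss of carbon dioxide from a beta-lactone ([2+2] cycloreversion to an alkene).

I read the drawing the way I read any substrate, atom by atom. The ring has four members. Going round it, O1 is bonded to C2, C2 to C7, C7 to C9, and C9 to O1. C2 is the lactone carbonyl carbon: besides O1, it carries a doubly bonded oxygen outside the ring. C7 is a plain methylene, with two hydrogens and no other substituent, and it stands between C2 and C9. C9 carries one hydrogen and the trifluoroacetyl group, whose ketone carbonyl carbon is joined directly to C9 and bears a trifluoromethyl group on its other side. C9 is also the one stereocentre in the drawing. So one reacting carbon has a ketone right next to it, while the other reacting carbon of the alkene-to-be has only hydrogens.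

Two bonds of the ring break in this step, and they are opposite each other in the ring. C7-C2 breaks, which cuts the methylene carbon from the carbonyl carbon. C9-O1 breaks, which cuts the ring oxygen from the carbon that holds the trifluoroacetyl group. The other two ring bonds stay in place and change their order. C7-C9 rises to a double bond. O1-C2 rises to a double bond. The molecule comes apart into two fragments. O1 and C2 leave with the carbonyl oxygen as carbon dioxide, `O=C=O`. C7 and C9 stay with the ketone as the enone `[CH2:7]=[CH:9]C(=O)C(F)(F)F`, in which C7 is the methylene end of the alkene and C9 is the alkene carbon that holds the trifluoroacetyl group. The stereocentre at C9 is gone in this product, and the trifluoroacetyl group comes through as drawn. In the transition state of this step, the carbonyl of the trifluoroacetyl group lies s-cis to the forming C7-C9 double bond.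

How far a bond has come means the share that it has made of its change in Wiberg bond order between the path's two ends; energies are electronic, at B3LYP-D3(BJ)/def2-SVP, in the gas phase, counted from the minimum at the reactant end of the path. The barrier comes to 38.5 kcal/mol, the reaction energy to -21.0 kcal/mol. The saddle point in numbers: C7-C2 1.81 Å (bond order 0.52) and C9-O1 2.10 Å (bond order 0.23). At the saddle point the two breaking bonds have come 60% of their way on the mean; its class, 142 steps computed alike, has a median of 59%, with eight of ten from 57% to 60%: this step lies at the upper edge of that span, within a point of its end. Cut in two at their median reaction energy, -14.7 kcal/mol, these steps stand so: the more downhill half has its saddle points at a median of 59%, the other half at 59%: within a point of each other: in this class the two halves do not part; this step is of the more downhill half. Beside two other classes computed alike, from the most downhill on, each with its median reaction energy and the median of how far the bonds have come at its saddle points: 118 steps of the kind a 1,3-dipolar cycloaddition of a nitrile oxide to an alkyne: -76.2 kcal/mol, 18%; this step's own class, 142 steps: -14.7 kcal/mol, 59%; 34 steps of the kind a [2+2] cycloreversion of a beta-lactam to an alkene and an isocyanate: +13.8 kcal/mol, 66%. Of every 100 steps of this step's class 0 have the bond in C7-C2's place further along at the saddle point, 98 the one in C9-O1's place, and in 2 the two are level or no call can be made; in this step C9-O1 is the further along. Within 2 points of the median of this step's class: there lie eight of ten or more of its steps, and so much a next step of the class has to allow for.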